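How does `C[C@@:4]1(c2ccc(C#N)cc2)[CH2:3][C:2](=O)[O:9]1>>C[C:4](c1ccc(C#N)cc1)=[CH2:3].O=[C:2]=[O:9]` come apart, and how high is the barrier to it?

Start with the bonds, by their labels. C3-C2 breaks and C4-O9 breaks. No new bond joins atoms that were apart, yet two bonds change their order: C3-C4 rises to a double bond and O9-C2 rises to a double bond.

Now look at the structure that carries these labels. The reactant `C[C@@:4]1(c2ccc(C#N)cc2)[CH2:3][C:2](=O)[O:9]1` is a lactone with a four-membered ring, and you can walk that ring atom by atom: C4, C3, C2, O9, then back to C4. C4 carries a methyl group and a benzene ring, and that benzene ring bears a cyano group para to its link with C4. With four different groups around it, C4 is a stereocentre as drawn. C3 is a methylene group between C4 and C2. C2 is the carbonyl carbon, and O9 is the ring oxygen, bonded to both C2 and C4.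

Cut C3-C2 and C4-O9 on the drawing and the ring opens into two fragments. One fragment holds C3 and C4 with the methyl group and the benzene ring. There C3-C4 rises to a double bond, which gives the alkene `[CH2:3]=[C:4](C)c1ccc(C#N)cc1` with a methylene end at C3. The other fragment holds C2, O9 and the carbonyl oxygen. There O9-C2 rises to a double bond, which gives carbon dioxide, `O=C=O`. C4 now has three groups around it, and its stereocentre is gone. The cyano group and the benzene ring keep all their bonds.

All four changes belong to the same step, so one saddle point lies between the lactone and the two products. How high is that saddle point?

Energies are electronic, at B3LYP-D3(BJ)/def2-SVP; the barrier is counted from the minimum at the reactant end of the path; each number in a solvent rests on single points at the gas-phase geometries and is set against the gas phase; 0.5 kcal/mol or less counts as about the same. The calculation gives a barrier of 33.2 kcal/mol in the gas phase for this step. With the conductor-like model, acetonitrile lowers the barrier by 4.6 kcal/mol; toluene lowers it by 2.4 kcal/mol. With SMD, acetonitrile lowers the barrier by 4.2 kcal/mol; toluene lowers it by 2.0 kcal/mol. For each solvent the two continuum models, the conductor-like one and SMD, give barriers within 0.5 kcal/mol of each other. The charges are IAO charges. The labelled atoms are the four ring atoms as drawn, namely the quaternary carbon C4, the methylene carbon C3, the carbonyl carbon C2 and the ring oxygen O9, and at them C3-C2 and C4-O9 break while C3-C4 and O9-C2 rise to double bonds. Signs aside, the labelled atoms bear 0.25 e more charge at the transition state than at the reactant end of the path. Of every 100 steps computed alike whose labelled atoms bear over 0.10 e more charge, signs aside, at the transition state, acetonitrile in the conductor-like model lowers the barrier in 64, leaves it about the same in 20 and raises it in 16: this step is one of the 64 with the lower barrier; in SMD acetonitrile lowers this step's barrier.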